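`COC(=O)C[C:9]#[N+:5][S-:4].[CH2:1]=[CH2:2]`

As drawn, the reacting carbon C9 bears a methylene group that links it to a methyl ester, while the reacting carbons C1 and C2 bear hydrogen alone: `COC(=O)C[C:9]#[N+:5][S-:4].[CH2:1]=[CH2:2]>>COC(=O)C[C:9]1=[N:5][S:4][CH2:2][CH2:1]1`. The step drawn here, read from left to right, is a 1,3-dipolar cycloaddition of a nitrile sulfide to an alkene.

The nitrile sulfide `COC(=O)C[C:9]#[N+:5][S-:4]` offers a chain of three reacting atoms: C9, N5 and S4. C9 is joined to N5 by a triple bond. N5 carries a formal positive charge, and S4, bonded to N5 alone, carries a formal negative charge. The ester group stands one carbon away from C9: its carbonyl carbon is attached to the methylene, and its single-bonded oxygen holds the methyl group. None of these ester atoms carries a label, and none takes part in the drawn bond changes. The alkene `[CH2:1]=[CH2:2]` is ethene, two methylene ends joined by a double bond, with a substituent on neither. As drawn, C1 and C2 are alike, and the labels tell them apart only by the atom that each one meets.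

Two bonds form: C9-C1 joins the carbon end of the nitrile sulfide to one methylene, and S4-C2 joins its sulfur end to the other. Two bonds stay in place at a reduced order: C9-N5 drops to a double bond, and C1-C2 drops to a single bond. N5 gains no new partner and remains between C9 and S4. What is new in the product `COC(=O)C[C:9]1=[N:5][S:4][CH2:2][CH2:1]1` is a ring of five atoms, closed by the two new bonds. In it, C9 bears the ester-carrying side chain, S4 is a neutral ring sulfur, and the two formal charges are gone.

On geometries from B3LYP-D3(BJ)/def2-SVP throughout: electronic energies in the gas phase, with barriers from the separated molecules. 8.8 kcal/mol at M06-2X/def2-TZVP, 7.9 kcal/mol at ωB97M-V/def2-TZVP: this step's barrier moves by -0.9 kcal/mol between the two. Of its class 453 steps are computed alike: for them that move has a median of -1.4 kcal/mol, and eight of ten lie between -2.0 kcal/mol and -0.9 kcal/mol: this step lies at the upper edge of that span. In eight of ten or more of these steps the class's median, added to the barrier at M06-2X/def2-TZVP, gave the barrier at ωB97M-V/def2-TZVP to within 0.6 kcal/mol: on a next step of the class computed alike allow for that much. For this step the sum is 7.4 kcal/mol and the barrier at ωB97M-V/def2-TZVP 7.9 kcal/mol: 0.5 kcal/mol apart, within the allowance.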